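Let us put the step on the board: `CC[CH:7]=[C:2]=O.CCC(C)=[C:1]=[O:6]>>CC/C(C)=[C:1]1\[C@@H:7](CC)[C:2](=O)[O:6]1`. Two bonds have to form, C7-C1 and C2-O6, and nothing is broken outright. C7-C2 drops to a single bond, and C1-O6 drops to a single bond. Look at what each partner brings. In the left molecule, C7 carries an ethyl group and a hydrogen, and C2 ends in its own oxygen. In the right molecule, C1 is double-bonded to O6 and also to a carbon bearing an ethyl and a methyl group, and that second double bond is still there in the product. Now trace the ring in the product: C1, C7, C2 and O6 make four ring atoms, with C2 keeping its oxygen as a carbonyl group.

As drawn, from left to right, this step is a [2+2] cycloaddition of two ketenes to a 4-alkylidene beta-lactone (the diketene type).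

So what is open? How high is the saddle point of this step, how much energy comes out across the reaction, and how far do those numbers differ from level to level? The saddle point and the minima on both sides were optimised at B3LYP-D3(BJ)/def2-SVP. Every other level we take up here is a single point on those structures.

Barriers are counted from the separated molecules; unless something else is named they are given in electronic energy, in the gas phase, at B3LYP-D3(BJ)/def2-SVP. We start with the level of the optimisation, where the step has a 16.9 kcal/mol barrier in electronic energy above the separated molecules at B3LYP-D3(BJ)/def2-SVP in the gas phase. For the full reaction as drawn, the calculation finds a -34.9 kcal/mol reaction energy in electronic energy between the separate, relaxed molecules of the two sides at B3LYP-D3(BJ)/def2-SVP in the gas phase.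

Let us keep the structures and turn to M06-2X/def2-TZVP. Now the board carries a 21.2 kcal/mol barrier in electronic energy above the separated molecules at M06-2X/def2-TZVP//B3LYP-D3(BJ)/def2-SVP in the gas phase. Going from B3LYP-D3(BJ)/def2-SVP to M06-2X/def2-TZVP//B3LYP-D3(BJ)/def2-SVP, in electronic energy in the gas phase, raises the barrier, counted from the separated molecules, by 4.3 kcal/mol. Across the reaction we write down a -33.1 kcal/mol reaction energy in electronic energy between the separate, relaxed molecules of the two sides at M06-2X/def2-TZVP//B3LYP-D3(BJ)/def2-SVP in the gas phase.

The last entry in our column is another single point on the same structures. For the saddle point we now have a 19.6 kcal/mol barrier in electronic energy above the separated molecules at ωB97M-V/def2-TZVP//B3LYP-D3(BJ)/def2-SVP in the gas phase. Going from B3LYP-D3(BJ)/def2-SVP to ωB97M-V/def2-TZVP//B3LYP-D3(BJ)/def2-SVP, in electronic energy in the gas phase, raises the barrier, counted from the separated molecules, by 2.7 kcal/mol. For the reaction as drawn, the entry is a -35.3 kcal/mol reaction energy in electronic energy between the separate, relaxed molecules of the two sides at ωB97M-V/def2-TZVP//B3LYP-D3(BJ)/def2-SVP in the gas phase.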